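What can be read off the drawing before any number is asked for? The reactant `[H]/N=[CH:9]/[N:7](C)/[C:6](N)=[N:5]/[H]` has a central carbon, C6, that carries three nitrogen atoms: an amino group, the imino nitrogen N5 with its one hydrogen, and N7. N7 in turn bears a methyl group and the carbon C9. C9 is doubly bonded to a further imino nitrogen and holds one hydrogen, which is called H9 here.

Which bonds change in each channel? In channel 1, `[H]/N=[CH:9]/[N:7](C)/[C:6](N)=[N:5]/[H]>>[H]/N=[CH:9]/[NH:5]/[C:6](N)=[N:7]/C`, the bond C9-N5 forms and N7-C9 breaks. The product is one molecule, in which N5 carries C9, C6-N5 has dropped to a single bond, and the methyl-bearing N7 is drawn doubly bonded to C6. In channel 2, `[H]/N=[C:6](\N)[N:7](C)/[CH:9]=N/[H]>>C[N:7]=[C:9]=N.[H]/N=[CH:6]\N`, C6-H9 forms, while C9-H9 breaks and N7-C6 breaks. Two molecules result, `CN=C=N` and `[H]/N=C\N`. In both channels the reacting atoms form a ring of four atoms at the transition state.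

What would one expect from the structures alone? The forecaster reasoned that channel 1 amounts to a nitrogen lone pair reaching an imine carbon while another nitrogen departs. It reasoned that the small ring would cost something, but that no bond to hydrogen would have to break there. For channel 2 the forecaster argued that a hydrogen shift through a four-membered ring should be costly. It thought that C6 with its three nitrogen neighbours would be a poor place to deliver that hydrogen, and that the added cleavage of a carbon-nitrogen bond should add to the cost. The forecaster expected that channel 1 would have the lower barrier by a clear gap.

How far has each bond changed at the saddle point? A definition is needed here: by bond order is meant the Wiberg bond order in the IAO basis, at B3LYP-D3(BJ)/def2-SVP on the data set's geometries. For the two bonds of the migration, C9-N5 has made 55% of its change in bond order at the transition state of channel 1, and N7-C9 has made 42% of its change in bond order. The calculation also gives a synchronicity of 0.87 at the transition state of channel 1. For the hydrogen in the fragmentation, C6-H9 has made 68% of its change in bond order at the transition state of channel 2, and C9-H9 has made 82% of its change in bond order. For the carbon-nitrogen bond, N7-C6 has made 27% of its change in bond order. On this bond beside each of the hydrogen's bonds: at the transition state of channel 2, N7-C6 is less advanced than C6-H9, and at the transition state of channel 2, N7-C6 is less advanced than C9-H9. Side by side, the synchronicity at the transition state of channel 2, 0.73, is smaller than that at the transition state of channel 1, 0.87. On where the saddle points stand: the transition state is central in both channels.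

How high are the barriers? That needs a convention: energies are given in electronic energy at B3LYP-D3/TZVP in the gas phase, unless something else is named, and a barrier is counted from the reactant as the data set optimised it on its own. The energies are the RGD1 data set's own, at B3LYP-D3/TZVP; the set assigned each saddle point to its reaction with a trained classifier and reports no path followed from any of them at a DFT level; bond orders and charges are ours, at B3LYP-D3(BJ)/def2-SVP on the data set's geometries. On the two barriers: the blind forecast that channel 1 would have the lower barrier holds: the barrier in electronic energy at B3LYP-D3/TZVP in the gas phase (above the reactant as the data set optimised it on its own) on channel 2, 88.4 kcal/mol, is higher than that on channel 1, 48.2 kcal/mol. According to the calculation, the barrier in electronic energy at B3LYP-D3/TZVP in the gas phase (above the reactant as the data set optimised it on its own) of channel 2 lies 40.2 kcal/mol above that of channel 1. By this measure channel 1 is favoured over channel 2, of the channels that the data set holds from this reactant. On the size of the gap: the blind forecast of 20.0 kcal/mol for the gap by which channel 1 would lie below the other, both barriers taken in electronic energy at B3LYP-D3/TZVP in the gas phase (above the reactant as the data set optimised it on its own), came out 20.2 kcal/mol too small.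

What do the two product sides cost? The calculation finds that the reaction energy in electronic energy at B3LYP-D3/TZVP in the gas phase (between the molecules of the two sides, each as the data set optimised it on its own) on channel 2, 19.1 kcal/mol, is higher than that on channel 1, 0.4 kcal/mol.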